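For the step `C[SiH:9](C)[C:3](c1ncco1)=[O:8]>>C[SiH:9](C)[O:8][C:3]c1ncco1`, how high is the barrier, and what do the transition state and its changing bonds look like?

The forecaster reasoned that the strong oxophilicity of silicon would drive the formation of a bond from Si9 to O8. In the reactant, C3 is the carbonyl carbon: it carries O8, the silicon with its two methyl groups and its hydrogen, and a five-membered ring holding one nitrogen and one oxygen. Si9-O8 forms, Si9-C3 breaks and C3-O8 drops to a single bond. In the product, O8 carries the silicon, and C3 keeps two bonds, to O8 and to the ring. As drawn, from left to right, this step is a 1,2-shift of silicon from carbon to oxygen in an acylsilane.

The forecaster reasoned that the carbene at C3 would be high in energy, so the step should be uphill. The oxygen lone pair should stabilise this carbene, and the ring should help further by delocalising electron density. The forecaster argued that this relief would ease the barrier somewhat. Silicon would still have to pass through a cyclic arrangement bonded to C3 and O8 at once, and the carbonyl pi bond would have to be largely broken. The forecaster judged the barrier by weighing the oxophilicity of silicon against the carbene penalty and the help from the ring. Because the step should be uphill, the transition state should look more like the product than the reactant. Si9-C3 should be well stretched beyond its normal length, and Si9-O8 should already be close to its final length. The forecaster concluded that the transition state would be late.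

Now the climb itself. Energies are given in enthalpy at ωB97X-D/def2-TZVP//B3LYP-D3(BJ)/def2-SVP in the gas phase and a barrier is counted from the reactant at its lowest located minimum, unless something else is named. On the geometries optimised at B3LYP-D3(BJ)/def2-SVP, the saddle point's and those of the minima on both sides, the barrier in enthalpy above the reactant at its lowest located minimum in the gas phase comes to 37.4 kcal/mol at B3LYP-D3(BJ)/def2-SVP, 34.4 kcal/mol at M06-2X/6-31G(d), 37.7 kcal/mol at ωB97X-D/6-311+G(d,p), 37.9 kcal/mol at ωB97X-D/def2-SVP and 33.8 kcal/mol at ωB97X-D/def2-TZVP. The blind forecast of 30.0 kcal/mol for the barrier in enthalpy above the reactant at its lowest located minimum at ωB97X-D/def2-TZVP//B3LYP-D3(BJ)/def2-SVP in the gas phase proved 3.8 kcal/mol too low. For the step as a whole, the calculation has a 28.3 kcal/mol reaction energy between the reactant and the product, each at its lowest located minimum, in enthalpy at ωB97X-D/def2-TZVP//B3LYP-D3(BJ)/def2-SVP in the gas phase.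

Next comes the geometry of the saddle point, which has a single imaginary frequency of 181i cm-1; the path runs in one stage. The optimised structure has Si9-O8 at 1.89 Å at the transition state, to be read beside Si9-O8 at 1.75 Å at the product end of the path. For this new bond, the blind forecast of 1.95 Å for Si9-O8 at the transition state proved 0.06 Å too long, which counts as a hit. The breaking bond starts from Si9-C3 at 1.95 Å at the reactant end of the path and has Si9-C3 at 2.02 Å at the transition state. The forecast of 2.25 Å for Si9-C3 proved 0.23 Å too long.

What remains is the electronic picture. By bond order is meant the Wiberg bond order in the IAO basis, by charge the IAO charge, at B3LYP-D3(BJ)/def2-SVP. The silicon atom appears as Si9 with a charge of 0.90 e at the reactant end of the path and Si9 with a charge of 1.11 e at the transition state. The oxygen atom appears as O8 with a charge of -0.36 e at the reactant end of the path and O8 with a charge of -0.44 e at the transition state. The saddle point carries an Si9-O8 bond order of 0.40, an Si9-C3 bond order of 0.48 and a C3-O8 bond order of 1.58. How far have the two bonds come? Si9-O8 stands at 56% of its change in bond order, and Si9-C3 stands at 44% of its change in bond order. The two forming and breaking bonds have made 50% of their change in bond order on average. On the place of the saddle point along the path, the blind forecast that the transition state would be late does not hold: the transition state is central.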